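`C#[C:7][CH2:5][N:9](N)C(C)=O`

C7-H5 has to be made, and C5-H5 and C5-C7 have to be broken, in `C#[C:7][CH2:5][N:9](N)C(C)=O>>[H]/[C-:5]=[N+:9](\N)C(C)=O.C#[CH:7]`. In this step, as in every member of its class, a carbon-hydrogen bond forms, a carbon-carbon bond breaks, a carbon-hydrogen bond breaks and a carbon-nitrogen single bond becomes a double bond; the members are steps that start from one molecule, all from two public data sets and recomputed here. For the class it counts which bonds change and which of them share an atom, nothing else in the molecule; no member has more than 10 non-hydrogen atoms. The single reactant, `C#[C:7][CH2:5][N:9](N)C(C)=O`, is a hydrazide. Its C5 is a methylene carbon that bears H5, a second hydrogen, the alkyne carbon C7 and the nitrogen N9. C7 is the inner carbon of a terminal alkyne: a triple bond joins it to the end carbon, which carries one hydrogen. N9 bears an amino group and an acetyl group beside C5. At the saddle point C5, C7 and H5 form a three-membered ring, and N9 lies outside it. H5 is bonded to C5 in the reactant; in the product `C#[CH:7]`, ethyne, it is bonded to C7, and C5 ends in the other molecule. That other molecule is `[H]/[C-:5]=[N+:9](\N)C(C)=O`: C5-N9 rises to a double bond, C5 bears the second hydrogen and a formal negative charge, and N9 bears a formal positive charge. Measured from the minimum at the reactant end of the path, the two barriers share one level, B3LYP-D3(BJ)/def2-SVP, which also gave geometries and harmonic frequencies; the gas counts as ideal, 1 atm, 298.15 K; in this class one molecule passes through the saddle point. A Gibbs free energy of activation adds to the electronic barrier the changes in zero-point energy, thermal enthalpy and, times minus the temperature, entropy. This step's barrier is 89.6 kcal/mol in electronic energy and 83.0 kcal/mol in free energy: a correction of -6.6 kcal/mol. The entropy term alone comes to -1.9 kcal/mol: a single molecule keeps its translation and nearly all its rotation on the way to the saddle point. Counted over 89 of the class's steps, the correction has a median of -5.5 kcal/mol; the middle four fifths reach from -6.4 kcal/mol to -4.3 kcal/mol; the step told here lies under that range. To estimate a further step of this class, take 5.5 kcal/mol off its electronic barrier and expect to be within 1.2 kcal/mol, as for at least four in five counted steps. The rule's answer for this step is 84.1 kcal/mol, the calculated barrier 83.0 kcal/mol; they part by 1.1 kcal/mol: inside the margin; the margin is the greater distance from the median to an end of the range, so a step past the end nearer the median may still fall inside it.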